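`CN(C)C(=O)[CH:3]=[N+:8]=[N-:4].c1cc(C[C:1]#[CH:6])co1`

Let us start with what sits on the reacting atoms. C3 carries one hydrogen and the dimethylamide group, and it is joined to N8, with N4 at the end of the chain. On the other partner, C6 is the alkyne end with its hydrogen, while C1 carries a methylene group that links to a furan ring. The reaction as drawn is `CN(C)C(=O)[CH:3]=[N+:8]=[N-:4].c1cc(C[C:1]#[CH:6])co1>>CN(C)C(=O)[C@@H:3]1[N:8]=[N:4][CH:6]=[C:1]1Cc1ccoc1`. As drawn, from left to right, this step is a 1,3-dipolar cycloaddition of a diazo compound to an alkyne.

Two bonds form, C3-C1 and N4-C6, and they close a five-membered ring in the product. C3-N8 drops to a single bond, and C1-C6 goes from a triple to a double bond. At the saddle point the reacting atoms form a ring of five atoms, and the carbonyl group on C3 is s-trans, its oxygen on the side of its bond to C3 away from the double bond C3-N8. We optimise the saddle point and the minima on both sides at B3LYP-D3(BJ)/def2-SVP, and every other level here is a single point on those geometries.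

How high is the barrier, how much energy does the step release, and how far do these numbers differ between levels? Unless something else is named, barriers are counted from the separated molecules and given in electronic energy, in the gas phase, at B3LYP-D3(BJ)/def2-SVP. The calculation starts us with a 10.9 kcal/mol barrier above the separated molecules, in electronic energy at B3LYP-D3(BJ)/def2-SVP in the gas phase. For the whole step we have a reaction energy of -54.0 kcal/mol between the separate, relaxed molecules of the two sides, in electronic energy at B3LYP-D3(BJ)/def2-SVP in the gas phase.

Now we keep the functional and change the basis set. That single point carries a 15.5 kcal/mol barrier above the separated molecules, in electronic energy at B3LYP-D3(BJ)/def2-TZVP//B3LYP-D3(BJ)/def2-SVP in the gas phase. Beside it stands a reaction energy of -46.5 kcal/mol between the separate, relaxed molecules of the two sides, in electronic energy at B3LYP-D3(BJ)/def2-TZVP//B3LYP-D3(BJ)/def2-SVP in the gas phase. Going from B3LYP-D3(BJ)/def2-SVP to B3LYP-D3(BJ)/def2-TZVP//B3LYP-D3(BJ)/def2-SVP, in electronic energy in the gas phase, raises the barrier, counted from the separated molecules, by 4.6 kcal/mol.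

Next we keep that basis set and change the functional. Here we read an 18.7 kcal/mol barrier above the separated molecules, in electronic energy at M06-2X/def2-TZVP//B3LYP-D3(BJ)/def2-SVP in the gas phase. For the whole step there is a reaction energy of -48.1 kcal/mol between the separate, relaxed molecules of the two sides, in electronic energy at M06-2X/def2-TZVP//B3LYP-D3(BJ)/def2-SVP in the gas phase. Going from B3LYP-D3(BJ)/def2-SVP to M06-2X/def2-TZVP//B3LYP-D3(BJ)/def2-SVP, in electronic energy in the gas phase, raises the barrier, counted from the separated molecules, by 7.8 kcal/mol.

One further functional on that basis set comes now. Its single point carries a 16.9 kcal/mol barrier above the separated molecules, in electronic energy at ωB97M-V/def2-TZVP//B3LYP-D3(BJ)/def2-SVP in the gas phase. With it goes a reaction energy of -53.6 kcal/mol between the separate, relaxed molecules of the two sides, in electronic energy at ωB97M-V/def2-TZVP//B3LYP-D3(BJ)/def2-SVP in the gas phase. Going from B3LYP-D3(BJ)/def2-SVP to ωB97M-V/def2-TZVP//B3LYP-D3(BJ)/def2-SVP, in electronic energy in the gas phase, raises the barrier, counted from the separated molecules, by 6.0 kcal/mol.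

The remaining level changes both functional and basis set. We arrive at a 16.5 kcal/mol barrier above the separated molecules, in electronic energy at ωB97X-D/6-311+G(d,p)//B3LYP-D3(BJ)/def2-SVP in the gas phase. Beside it we write a reaction energy of -54.7 kcal/mol between the separate, relaxed molecules of the two sides, in electronic energy at ωB97X-D/6-311+G(d,p)//B3LYP-D3(BJ)/def2-SVP in the gas phase. Going from B3LYP-D3(BJ)/def2-SVP to ωB97X-D/6-311+G(d,p)//B3LYP-D3(BJ)/def2-SVP, in electronic energy in the gas phase, raises the barrier, counted from the separated molecules, by 5.6 kcal/mol.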